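Student: When somebody quotes "the barrier" for this cycloaddition, which number is meant?

Tutor: Start with the drawn structures. The diene `CO[C:1]1=[CH:7]C[CH:9]=[CH:2]1` is a five-membered ring with one methylene carbon, and its conjugated chain goes from C7 through C1 and C2 to C9. A methoxy group sits on C1, an inner carbon of that chain. The partner `N#C/[CH:5]=[CH:6]\C#N` carries one cyano group on C5 and one on C6. C7-C5 forms and C9-C6 forms, while C1-C2 rises to a double bond and C1-C7, C2-C9 and C5-C6 drop to single bonds. The reacting atoms make a ring of six atoms at the exo transition state, and the product is `COC1=C[C@@H]2C[C@H]1[C@@H](C#N)[C@H]2C#N`.

The forecaster reasoned that the methoxy group would push electron density into the diene, and that the cyano groups would pull it out of the alkene. It reasoned that such a pairing should ease the climb. The forecaster thought that a diene already locked in its ring should pay nothing to reach the reactive shape. For the reaction energy it reasoned that trading two pi bonds for two sigma bonds should release much energy, and that the bicyclic skeleton would take some of it back.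

Before any energy, a convention: the level is ωB97M-V/def2-TZVP//B3LYP-D3(BJ)/def2-SVP in the gas phase and the energies are given in electronic energy, unless something else is named; a barrier is counted from the separated molecules. The calculation then gives a barrier in electronic energy above the separated molecules at ωB97M-V/def2-TZVP//B3LYP-D3(BJ)/def2-SVP in the gas phase that comes to 10.2 kcal/mol. On the height of the climb, the blind forecast of 14.0 kcal/mol for the barrier in electronic energy above the separated molecules at ωB97M-V/def2-TZVP//B3LYP-D3(BJ)/def2-SVP in the gas phase was 3.8 kcal/mol too high. For the whole step there is a reaction energy of -33.8 kcal/mol in electronic energy between the separate, relaxed molecules of the two sides at ωB97M-V/def2-TZVP//B3LYP-D3(BJ)/def2-SVP in the gas phase. The blind forecast of -33.0 kcal/mol for the reaction energy in electronic energy between the separate, relaxed molecules of the two sides at ωB97M-V/def2-TZVP//B3LYP-D3(BJ)/def2-SVP in the gas phase was 0.8 kcal/mol too high, which counts as a hit.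

Now change the starting point of the count. The two partners form a complex, and from there the same saddle point shows a barrier in electronic energy above the complex of the two partners at ωB97M-V/def2-TZVP//B3LYP-D3(BJ)/def2-SVP in the gas phase that comes to 17.1 kcal/mol. At the level of the geometries, counted from the complex of the two partners the barrier in electronic energy at B3LYP-D3(BJ)/def2-SVP in the gas phase is 9.2 kcal/mol higher than counted from the separated molecules. One caution: in a basis of this size each partner borrows the other's basis functions once the two are close, which lowers the complex and the transition state by a few kcal/mol against the separated molecules (basis-set superposition).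

Next, keep the geometries and change the level: on the geometries optimised at B3LYP-D3(BJ)/def2-SVP, the saddle point's and those of the minima on both sides, the barrier in electronic energy above the separated molecules in the gas phase comes to 5.4 kcal/mol at B3LYP-D3(BJ)/def2-SVP, 14.8 kcal/mol at B3LYP/6-31G(d), 4.3 kcal/mol at B3LYP-D3(BJ)/6-31G(d), 2.0 kcal/mol at PBE0-D3(BJ)/def2-SVP and 10.2 kcal/mol at ωB97M-V/def2-TZVP. Set against the geometry's own level, going from B3LYP-D3(BJ)/def2-SVP to B3LYP/6-31G(d)//B3LYP-D3(BJ)/def2-SVP, in electronic energy in the gas phase, raises the barrier, counted from the separated molecules, by 9.4 kcal/mol. With the other functional, going from B3LYP-D3(BJ)/def2-SVP to PBE0-D3(BJ)/def2-SVP//B3LYP-D3(BJ)/def2-SVP, in electronic energy in the gas phase, lowers the barrier, counted from the separated molecules, by 3.3 kcal/mol.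

The medium comes at the end. For acetonitrile, going from the gas phase to a conductor-like polarizable continuum model of acetonitrile at B3LYP-D3(BJ)/def2-SVP, in electronic energy, lowers the barrier, counted from the separated molecules, by 1.8 kcal/mol, and going from the gas phase to the SMD (solvation model based on density) continuum model of acetonitrile at B3LYP-D3(BJ)/def2-SVP, in electronic energy, moves the barrier, counted from the separated molecules, by 0.9 kcal/mol, which counts as about the same. For toluene, going from the gas phase to the SMD (solvation model based on density) continuum model of toluene at B3LYP-D3(BJ)/def2-SVP, in electronic energy, moves the barrier, counted from the separated molecules, by 0.6 kcal/mol, which counts as about the same.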